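The question is how high the barrier of each of the two ring closures open to `COCN=[N+]=[N-]` and `C#CCOC(=O)OC` is, and what tells their transition states apart.

Both paths start from the same two molecules, `COC[N:9]=[N+:6]=[N-:8]` and `COC(=O)OC[C:1]#[CH:3]`, and both end in a five-membered ring built from N9, N6, N8, C1 and C3. In the azide the chain of three nitrogens runs from N9, which bears the methoxymethyl group, through N6, with its formal positive charge, to N8, with its formal negative charge. In the alkyne C3 carries the hydrogen, and C1 carries the methylene group that links the triple bond to the carbonate. Two bonds form on each path, one to N9 and one to N8, and the carbon-carbon triple bond ends up inside the ring.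

The fork lies in which carbon goes to which nitrogen. The substituted carbon at terminal nitrogen path is drawn as `COC[N:9]=[N+:6]=[N-:8].COC(=O)OC[C:1]#[CH:3]>>COC[n:9]1[n:6][n:8][c:1](COC(=O)OC)[cH:3]1`. N9-C3 and N8-C1 form there, and in `COC[n:9]1[cH:3][c:1](COC(=O)OC)[n:8][n:6]1` the ring atom C3 stands between N9 and C1. The substituted carbon at substituted nitrogen path is drawn as `COC[N:9]=[N+:6]=[N-:8].COC(=O)OC[C:1]#[CH:3]>>COC[n:9]1[n:6][n:8][cH:3][c:1]1COC(=O)OC`. N9-C1 and N8-C3 form there, and in `COC[n:9]1[n:6][n:8][cH:3][c:1]1COC(=O)OC` C1 stands next to N9, with the two substituents on neighbouring ring atoms.

What stays open can be put as questions. How far has each new bond come at each transition state? How high is each barrier above the common start? How do the products of the two paths compare in energy?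

Charges are IAO charges and bond orders are Wiberg bond orders in the IAO basis, at B3LYP-D3(BJ)/def2-SVP. Follow the two new bonds on each path up to the saddle point. At the transition state of the substituted carbon at terminal nitrogen path, N9-C3 and N8-C1 are about equally far along. On the rival path the reacting atoms form a ring of five atoms, and N8-C3 and N9-C1 are about equally far along at the transition state of the substituted carbon at substituted nitrogen path. How far has each system travelled along its path at that point? The transition state is early in both paths.

With the bonds followed, the energies can be taken up. The setting, unless another is named: electronic energy, ωB97M-V/def2-TZVP//B3LYP-D3(BJ)/def2-SVP, the gas phase, with a barrier measured from the separated molecules. As for the barriers, the barrier in electronic energy above the separated molecules at ωB97M-V/def2-TZVP//B3LYP-D3(BJ)/def2-SVP in the gas phase on the substituted carbon at substituted nitrogen path, 16.5 kcal/mol, and that on the substituted carbon at terminal nitrogen path, 16.9 kcal/mol, are about the same. Put as a gap, the barrier in electronic energy above the separated molecules at ωB97M-V/def2-TZVP//B3LYP-D3(BJ)/def2-SVP in the gas phase of the substituted carbon at terminal nitrogen path and that of the substituted carbon at substituted nitrogen path lie 0.4 kcal/mol apart, which counts as about the same. For the verdict, the substituted carbon at substituted nitrogen path and the substituted carbon at terminal nitrogen path lie too close to name a winner. The other end of each path is its product. For the two products, the reaction energy in electronic energy between the separate, relaxed molecules of the two sides at ωB97M-V/def2-TZVP//B3LYP-D3(BJ)/def2-SVP in the gas phase on the substituted carbon at substituted nitrogen path, -78.4 kcal/mol, and that on the substituted carbon at terminal nitrogen path, -78.5 kcal/mol, are about the same.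

What do the two transition states show beside each other? The two paths are about the same in the mean share of their change in bond order that the two forming bonds have made, the charge on N8 and the synchronicity, all at the transition state. What remains to set side by side is the charge on the atoms that meet. C1 meets N9 on one path and N8 on the other, and C3 meets the partner left over. The calculation places a charge of -0.24 e on N9 at the transition state of the substituted carbon at substituted nitrogen path, a charge of -0.03 e on C1 and a charge of -0.21 e on C3. Beside these stand a charge of -0.22 e on N9 at the transition state of the substituted carbon at terminal nitrogen path, a charge of -0.06 e on C1 and a charge of -0.19 e on C3.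

For the geometries' own level, the barrier in electronic energy above the separated molecules at B3LYP-D3(BJ)/def2-SVP in the gas phase on the substituted carbon at substituted nitrogen path, 10.5 kcal/mol, and that on the substituted carbon at terminal nitrogen path, 11.2 kcal/mol, are about the same.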